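The forecaster had what a chemist has at the start of a project: the drawn structures, the bonds that change, the level and medium of the calculation, and the question. It had no number from the calculation. The step as drawn is `CC(=O)[C:9]1=[CH:7][C@H:4]2[CH:2]=[C:6](C)[C@@H:1]1[O:10][C:5]2=O>>CC(=O)[c:9]1[cH:1][c:6](C)[cH:2][cH:4][cH:7]1.O=[C:5]=[O:10]`. The step drawn here, read from left to right, is a retro-Diels-Alder loss of carbon dioxide from the bicyclic adduct of a 2-pyrone and an alkyne.

The reactant is a six-membered carbon ring spanned by a two-atom lactone bridge. The bridge is made of the ring oxygen O10 and the carbonyl carbon C5. O10 is bonded to C1 and C5 is bonded to C4, so these two ring carbons are the bridgeheads. The ring also holds two double bonds, C7-C9 and C2-C6. The acetyl group stands on C9 and the methyl group on C6. The bonds that break are C4-C5 and C1-O10. The bridge leaves as `O=C=O`, and the six ring carbons stay behind as the benzene ring of `CC(=O)[c:9]1[cH:7][cH:4][cH:2][c:6](C)[cH:1]1`. In that product C1 stands between the carbons that bear the two groups.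

From there the forecaster reasoned that a benzene ring and a very stable small molecule should make the step strongly favourable. It reasoned that such a pull should bring the transition state before the bonds are fully stretched. Yet it thought that both bonds should already be well lengthened there because the gain from the new ring would be felt only once conjugation spreads over all six carbons. The forecaster concluded that the transition state should lie midway along the breaking of both bonds. The forecaster judged C1-O10 to be the weaker of the two. It argued that the lone pairs on O10 should help that bond open as they move toward the double bonds of carbon dioxide. It expected C1-O10 to be the shorter of the two at the transition state, and it expected C4-C5 to be the longer. The forecaster argued that expelling carbon dioxide from a bicyclic lactone should need a thermal push. It expected the acetyl group on C9 to ease that push slightly.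

Now the calculation. The saddle point carries a single imaginary frequency of 591i cm-1. The path has a single stage. Of the stretching of the two breaking bonds in the imaginary mode, C4-C5 makes up 47%.

Take the carbon-carbon bond to the bridge. At the carbonyl carbon the path opens with C4-C5 at 1.55 Å at the reactant end of the path and reaches C4-C5 at 1.77 Å at the transition state. The forecast of 2.25 Å for C4-C5 was 0.48 Å too long.

On the oxygen side the path runs from C1-O10 at 1.46 Å at the reactant end of the path to C1-O10 at 1.91 Å at the transition state. The forecast of 2.05 Å for C1-O10 was 0.14 Å too long, which counts as a hit. But the forecast that C1-O10 would be shorter than C4-C5 at the transition state does not hold: it is the longer of the two.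

Lengths are one measure, and the state of the bonds is another. Here the charges are IAO charges and the bond orders are of Wiberg's kind, in the IAO basis, at B3LYP-D3(BJ)/def2-SVP. The bond order of C4-C5 at the transition state, 0.63, is larger than that of C1-O10, 0.46. C4-C5 has covered 30% of the way to its product bond order at the transition state, and C1-O10 has covered 48% of the way to its product bond order. The two breaking bonds have made 39% of their change in bond order on average. The blind forecast that the transition state would be central does not hold: the transition state is early.

The next thing to look at is the six ring carbons. In the drawing of the reactant, C2-C6 and C7-C9 are double and the other four ring bonds are single. In the product all six belong to the benzene ring. The two drawn double bonds show a C2-C6 bond order of 1.69 at the transition state and a C7-C9 bond order of 1.59. At C4, the two ring bonds carry a C4-C2 bond order of 1.09 and a C4-C7 bond order of 1.14. At C1, the two ring bonds carry a C6-C1 bond order of 1.13 and a C1-C9 bond order of 1.16. The departing bridge has an O10-C5 bond order of 1.40. Within that bridge the calculation has O10 with a charge of -0.34 e at the reactant end of the path and O10 with a charge of -0.40 e at the transition state. Beside them stand C5 with a charge of 0.52 e at the reactant end of the path and C5 with a charge of 0.53 e at the transition state.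

That leaves the energies. Energies are given in electronic energy at ωB97M-V/def2-TZVP//B3LYP-D3(BJ)/def2-SVP in the gas phase, unless something else is named, and a barrier is counted from the minimum at the reactant end of the path. Over the whole step the calculation has a -47.1 kcal/mol reaction energy in electronic energy between the minima at the two ends of the path at ωB97M-V/def2-TZVP//B3LYP-D3(BJ)/def2-SVP in the gas phase. The climb comes out as a barrier of 19.0 kcal/mol in electronic energy above the minimum at the reactant end of the path at ωB97M-V/def2-TZVP//B3LYP-D3(BJ)/def2-SVP in the gas phase. The blind forecast of 28.0 kcal/mol for the barrier in electronic energy above the minimum at the reactant end of the path at ωB97M-V/def2-TZVP//B3LYP-D3(BJ)/def2-SVP in the gas phase was 9.0 kcal/mol too high.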